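`[N:5]([c:4]1[cH:3]c(sc1C(=O)O)-c1ccccc1)([C@H:6]1CC[C@H](O)CC1)[C:7](=[O:1])[C@H:2]1CC[C@@H](CC1)C`

Around the bond I care about, C7 holds O1 and the ring carbon C2, and N5 holds the thiophene carbon C4 and the ring carbon C6. C4 belongs to a thiophene with a carboxylic acid beside it and a phenyl group further round. C2 and C6 each belong to a cyclohexane. The ring at C2 carries a methyl group, and the ring at C6 carries a hydroxyl group.

`[N:5]([c:4]1[cH:3]c(sc1C(=O)O)-c1ccccc1)([C@H:6]1CC[C@H](O)CC1)[C:7](=[O:1])[C@H:2]1CC[C@@H](CC1)C`

The moving part is C7-N5. No bond forms or breaks: this is a turn around the carbon-nitrogen bond of an N-aryl amide. I follow the motion next. A neural network potential named OrbMol v2 provided both energies and geometries.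

A blind forecaster saw the kind of step, the drawing and a short note on the start, and no number. It read the axis as a tertiary amide bond whose nitrogen also carried an electron-rich thienyl ring, set roughly perpendicular to the amide plane, which competed only modestly for the nitrogen lone pair yet still weakened the partial double bond. It judged that the large groups on nitrogen and the branched ring at C2 crowded the planar form, and that twisting relieved part of that strain, so the barrier had to fall below that of a simple dialkyl amide, with the gas phase also favouring the less polar twisted saddle. For the end it reasoned that C6 came up against the ring at C2 and the aryl face came near O1, which cost energy, but the ortho acid could then reach O1 and donate a hydrogen bond, valuable in vacuum, that recovered most of the penalty. It therefore placed the end slightly above the start. At the saddle it pictured nitrogen pyramidalising and losing conjugation, with C7-N5 lengthening.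

Now the calculation. The scale is gas-phase electronic energy, from the first minimum. The path climbs to a saddle point 15.9 kcal/mol above the start. The path began from a single initial conformer. On the barrier the forecaster named 15.0 kcal/mol, which is 0.9 kcal/mol too low. The step ends 4.6 kcal/mol above its start. That leaves a barrier of 11.3 kcal/mol for the way back. For end minus start the forecast stood at 2.0 kcal/mol, 2.6 kcal/mol too low. OrbMol v2 approximates ωB97M-V in def2-TZVPD.

Next I walk the atoms around the bond. The torsion angle O1-C7-N5-C6 goes from about 0° through 72° at the top of the barrier to about 180°. The dihedral angle O1-C7-N5-C4 passes from about -170° through -63° at the top of the barrier to about -5°. Read together, those angles give me the swap. The side of O1 is held by C6 in the starting form and by C4 in the final form. At the top of the barrier C6 and C4 straddle the carbonyl plane and lean toward O1.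

I turn to the distances. In the starting form C7-N5 is 1.38 Å, at the top of the barrier 1.44 Å, in the final form 1.38 Å. The guess of 1.45 Å for the axis at the transition state was 0.01 Å too long. C7-O1 goes from 1.22 Å through 1.20 Å at the top of the barrier to 1.22 Å. I look past the carbonyl. The sum of the three bond angles at N5 goes from 359° in the starting form to about 345° at the top of the barrier and to 360° in the final form. The neighbours take part. The group joined through C2-C7 turns as well. In the starting form the tilt about N5-C4, counted from flat, is about 85°, at the top of the barrier about 50°, in the final form about 75°. That ends my walk along this path. Only one of the two paths over the top was computed.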